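Start with the drawing, class, and take the two aldehydes, `CN(C)C(=O)C[CH:3]=[O:7]` and `[O:7]=[CH:3]Cc1ccoc1`, with the diene they share, `[CH2:1]=[CH:2][C:4](=[CH2:8])Cl`. What sits on the reacting atoms? The aldehyde carbon C3 carries a double bond to O7 and a methylene group. In the diene, C4 carries the chlorine, and C8 is the terminal carbon attached to C4, while C1 is the other terminal carbon. Now find the change. Behind that methylene, one aldehyde has a dimethylcarbamoyl group and the other a 3-furyl ring. The methylene lies between the changed group and C3, and the group itself forms no new bond.

Here is the dimethylcarbamoyl member as drawn: `Cl[C:4]([CH:2]=[CH2:1])=[CH2:8].CN(C)C(=O)C[CH:3]=[O:7]>>CN(C)C(=O)C[C@@H:3]1[CH2:8][C:4](Cl)=[CH:2][CH2:1][O:7]1`. You can read off that C8-C3 forms and C1-O7 forms. The product ring holds six atoms, one of them O7. C4-C2 rises to a double bond. C3-O7 drops to a single bond, and so do C1-C2 and C4-C8.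

What would you forecast from the structures alone? The forecaster reasoned that anything pulling electron density away from C3 should ease the approach of the diene. It thought the furan ring behind its methylene would be roughly neutral toward C3. It expected the amide carbonyl to withdraw density and make C3 and O7 a better acceptor. The forecaster expected the dimethylcarbamoyl member to have the lower barrier and guessed a figure for the gap.

Energies are given in electronic energy at ωB97M-V/def2-TZVP//B3LYP-D3(BJ)/def2-SVP in the gas phase and a barrier is counted from the separated molecules, unless something else is named. The blind forecast that the dimethylcarbamoyl member would have the lower barrier holds: the barrier in electronic energy above the separated molecules at ωB97M-V/def2-TZVP//B3LYP-D3(BJ)/def2-SVP in the gas phase for the 3-furyl member, 23.3 kcal/mol, is higher than that for the dimethylcarbamoyl member, 21.4 kcal/mol. The barrier in electronic energy above the separated molecules at ωB97M-V/def2-TZVP//B3LYP-D3(BJ)/def2-SVP in the gas phase of the 3-furyl member lies 1.9 kcal/mol above that of the dimethylcarbamoyl member. As for the size of that gap, the blind forecast of 1.5 kcal/mol for the gap by which the dimethylcarbamoyl member would lie below the other, both barriers taken in electronic energy above the separated molecules at ωB97M-V/def2-TZVP//B3LYP-D3(BJ)/def2-SVP in the gas phase, came out 0.4 kcal/mol too small, which counts as a hit.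

Now go to the transition states. Which bond do you ask about? The new bond at the aldehyde carbon is C8-C3. The optimised structure has C8-C3 measuring 2.03 Å at the transition state of the dimethylcarbamoyl member, and its counterpart has C8-C3 measuring 2.06 Å at the transition state of the 3-furyl member.

And the other new bond, C1-O7? The bond orders are of Wiberg's kind, in the IAO basis, at B3LYP-D3(BJ)/def2-SVP. The two members are about the same in the C1-O7 distance, the share of its change in bond order that C8-C3 has made and the share of its change in bond order that C1-O7 has made, all at the transition state. The transition state is central in both members.

Where does each step end? The first step ends at a reaction energy for the dimethylcarbamoyl member of -30.0 kcal/mol in electronic energy between the separate, relaxed molecules of the two sides at ωB97M-V/def2-TZVP//B3LYP-D3(BJ)/def2-SVP in the gas phase. The other step ends at a reaction energy for the 3-furyl member of -29.0 kcal/mol in electronic energy between the separate, relaxed molecules of the two sides at ωB97M-V/def2-TZVP//B3LYP-D3(BJ)/def2-SVP in the gas phase.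

Finally, the barrier in electronic energy above the separated molecules at B3LYP-D3(BJ)/def2-SVP in the gas phase for the 3-furyl member, 16.9 kcal/mol, is higher than that for the dimethylcarbamoyl member, 15.6 kcal/mol.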